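How high is the barrier of this reaction, and what margin do I keep on a further reaction of its class?

Let us start from the drawing, where every reacting atom has a label: `FC(F)[C:6]#[N+:2][S-:3].COC(=O)O[CH:1]=[C:9](C)C>>COC(=O)O[C@@H:1]1[C:6](C(F)F)=[N:2][S:3][C:9]1(C)C`. As drawn, from left to right, this step is a 1,3-dipolar cycloaddition of a nitrile sulfide to an alkene.

Look at what sits on the reacting atoms. The nitrile sulfide is a chain of three atoms, C6, N2 and S3. C6 carries a difluoromethyl group and is joined to N2 by a triple bond. N2 bears a formal positive charge. S3, at the end of the chain, bears a formal negative charge and has N2 as its one neighbour. The alkene has its double bond between C1 and C9. C1 carries one hydrogen and the oxygen of a carbonate group, whose other single-bonded oxygen holds a methyl group. C9 carries two methyl groups and no hydrogen.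

Now the bonds. Two bonds form in this step, and each joins an end of the chain to an end of the alkene. C6-C1 is a new bond between the carbon of the nitrile sulfide and the alkene carbon that bears oxygen. S3-C9 is a new bond between the sulfur and the alkene carbon that bears the two methyl groups. C6-N2 drops to a double bond, and C1-C9 drops to a single bond.

The product is a five-membered ring of C1, C6, N2, S3 and C9, with no formal charges left. In it C1 holds its hydrogen and the carbonate oxygen and is drawn as a stereocentre. C6 holds the difluoromethyl group and a double bond to N2. S3 links N2 to C9, which holds its two methyl groups.

Both barriers count from the separated molecules, at B3LYP-D3(BJ)/def2-SVP, with geometries and harmonic frequencies of that level, as ideal gases at 298.15 K and 1 atm each; in this class two molecules meet at the saddle point. Added here are the changes in zero-point energy and thermal enthalpy and the entropy term, which is minus the temperature times the change in entropy. 3.1 kcal/mol in electronic energy, 18.5 kcal/mol in free energy: a correction of +15.4 kcal/mol. Two molecules become one unit at the saddle point, so free motion turns into vibration: the entropy term alone comes to +15.0 kcal/mol. In the 491 reactions counted for this class the median correction is +13.3 kcal/mol, four in five from +12.2 kcal/mol to +14.8 kcal/mol; here it lies over that range. Among these reactions a correction of +13.3 kcal/mol brought the electronic barrier to the one in free energy, within a margin of 1.5 kcal/mol, in at least four cases in five. 3.1 kcal/mol plus 13.3 kcal/mol makes 16.4 kcal/mol; computed: 18.5 kcal/mol; the gap, 2.1 kcal/mol, lies outside the margin.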